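`CC(C)[C@@:1](C)([CH3:7])[S@@:4](C)=[O:3]>>CC(C)[C:1](C)=[CH2:7].C[S:4][OH:3]`

`C[S@:4](=[O:3])[C@@:1](C)(c1ccc(F)cc1)[CH3:7]>>C[S:4][OH:3].C[C:1](c1ccc(F)cc1)=[CH2:7]`

The two reactions drawn here belong to one class: read from left to right, each is a sulfoxide syn elimination.

What stays the same in the isopropyl member and the 4-fluorophenyl member is the reacting end of the molecule. Each starting material is a sulfoxide: the sulfur S4 carries a methyl group and the oxygen O3, and it is bonded to C1, a carbon with no hydrogen of its own. C1 also carries two methyl groups. One of these has the carbon C7, and one of the hydrogens on C7, named H7, is the one that reacts. The bond changes are the same in both members: the new bond H7-O3 forms, H7-C7 breaks and C1-S4 breaks, while C7-C1 rises to a double bond and S4-O3 drops to a single bond.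

The one group that differs stands directly on C1, an atom whose bonds change. In the isopropyl member it is an isopropyl group, joined through its central carbon. In the 4-fluorophenyl member it is a 4-fluorophenyl group, joined through a ring carbon, with the fluorine on the opposite side of the ring.

Each reaction gives two products. One is methanesulfenic acid, the same in both, with the methyl group still on S4 and the former H7 now on O3. The other is an alkene with C7 as its methylene end and the remaining methyl group and the varied group on C1.

Both levels are asked on one set of geometries, optimised at B3LYP-D3(BJ)/def2-SVP; both members' barriers are counted from the reactant at its lowest located minimum; which barrier is the lower is said only for gaps over 1.0 kcal/mol; the kind of energy and the medium stay the same throughout: electronic energy, in the gas phase.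

At B3LYP-D3(BJ)/def2-SVP the calculation gives 20.7 kcal/mol for the isopropyl member and 19.8 kcal/mol for the 4-fluorophenyl member: the two lie 0.9 kcal/mol apart, too close to call.

The barriers at B3LYP-D3(BJ)/def2-TZVP are 27.4 kcal/mol for the isopropyl member and 25.8 kcal/mol for the 4-fluorophenyl member, a gap of 1.6 kcal/mol with the 4-fluorophenyl member as the lower.

The change from B3LYP-D3(BJ)/def2-SVP to B3LYP-D3(BJ)/def2-TZVP moves the isopropyl member's barrier by +6.7 kcal/mol and the 4-fluorophenyl member's by +6.0 kcal/mol: the gap (the 4-fluorophenyl member's barrier less the isopropyl member's) goes from -0.9 kcal/mol to -1.6 kcal/mol and so moves by 0.7 kcal/mol.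

Across 74 counted pairs of 69 reactions in this class, a barrier's move has a median size of 6.2 kcal/mol, a gap's move one of 0.7 kcal/mol, and eight of ten gaps move by no more than 1.5 kcal/mol; 59 of the pairs have a gap that is called at B3LYP-D3(BJ)/def2-SVP: at B3LYP-D3(BJ)/def2-TZVP the order is kept in 54 of these, turned round in none and too close to call in 5; the count holds this pair too.

With a further pair of the class in view, the gap at B3LYP-D3(BJ)/def2-SVP stands for the gap at B3LYP-D3(BJ)/def2-TZVP, give or take 1.5 kcal/mol in eight cases of ten; a single barrier is another matter: its median move, 6.2 kcal/mol, is at least twice the gap's, 0.7 kcal/mol; the 1.5 kcal/mol comes from the spread of the gaps' moves and holds nothing of the error of either level.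

Worked on this pair: a move of 0.7 kcal/mol, within the 1.5 kcal/mol that eight of ten keep; the order of the two is too close to call at B3LYP-D3(BJ)/def2-SVP and called at B3LYP-D3(BJ)/def2-TZVP, with the 4-fluorophenyl member the lower.

How often such an estimate holds was counted on some computed cases of the class; for further cases it may hold less often.

With the geometries unchanged, a better level, ωB97M-V/def2-TZVP, gives barriers of 33.5 kcal/mol for the isopropyl member and 34.3 kcal/mol for the 4-fluorophenyl member. By those values the two barriers are too close to rank.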